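Question: what does "the barrier" mean for the transfer of two hydrogen atoms from `[BH3-][NH3+]` to `O=C1CCC1`, and which numbers may be quoted for it?

Answer: Start with the bonds. In the labelled reaction `[BH3-:1][NH3+:4].C1C[C:9](=[O:5])C1>>[BH2:1][NH2:4].C1C[CH:9]([OH:5])C1`, B1-H1 breaks and N4-H4 breaks on the side of the boron-nitrogen molecule. On the side of the ketone, H1-C9 forms and H4-O5 forms. C9-O5, drawn double in the four-membered ring ketone, drops to a single bond in the alcohol `OC1CCC1`. What remains of the hydrogen source is `BN`. Boron carries a formal negative charge and nitrogen a formal positive one in the reactant as drawn; both atoms are drawn neutral in the product. The hydrogen from boron goes to carbon and the hydrogen from nitrogen goes to oxygen, all in the same step.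

Two questions are open. How high does the saddle point of this step lie? And does one saddle point have one number, or does the number depend on how it is evaluated?

A convention comes before any energy: the level is ωB97M-V/def2-TZVP//B3LYP-D3(BJ)/def2-SVP in the gas phase and the energies are given in electronic energy, unless something else is named; a barrier is counted from the separated molecules.

With that fixed, the calculation finds a barrier in electronic energy above the separated molecules at ωB97M-V/def2-TZVP//B3LYP-D3(BJ)/def2-SVP in the gas phase that comes to 6.9 kcal/mol.

The structures are now kept as they are, and only the method used to evaluate their energies is exchanged. Set side by side, on the geometries optimised at B3LYP-D3(BJ)/def2-SVP, the saddle point's and those of the minima on both sides, the barrier in electronic energy above the separated molecules in the gas phase comes to 1.6 kcal/mol at B3LYP-D3(BJ)/def2-SVP, 9.0 kcal/mol at B3LYP/6-31G(d), 4.7 kcal/mol at B3LYP-D3(BJ)/def2-TZVP, 6.4 kcal/mol at ωB97X-D/def2-TZVP and 6.9 kcal/mol at ωB97M-V/def2-TZVP.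

Each of these values belongs to the same saddle point and the same separated molecules. What does each exchange do when it is referred to the method that produced the structures? With the basis set alone exchanged, in electronic energy in the gas phase, the change from B3LYP-D3(BJ)/def2-SVP to B3LYP-D3(BJ)/def2-TZVP//B3LYP-D3(BJ)/def2-SVP raises the barrier, counted from the separated molecules, by 3.2 kcal/mol. With another functional, in electronic energy in the gas phase, the change from B3LYP-D3(BJ)/def2-SVP to ωB97X-D/def2-TZVP//B3LYP-D3(BJ)/def2-SVP raises the barrier, counted from the separated molecules, by 4.8 kcal/mol. For the remaining method, in electronic energy in the gas phase, the change from B3LYP-D3(BJ)/def2-SVP to B3LYP/6-31G(d)//B3LYP-D3(BJ)/def2-SVP raises the barrier, counted from the separated molecules, by 7.5 kcal/mol.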